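Let us read what is on the board before we touch any energy. The first molecule is `COC(=O)[N-:2][N+:5](C)=[CH2:7]`. N2 bears a formal negative charge and the methoxycarbonyl group, N5 bears a formal positive charge and a methyl group, and C7 is a bare methylene end on N5. Its partner is `CC(C)[C:1]#[CH:8]`, a terminal alkyne in which C1 carries the isopropyl group and C8 carries a hydrogen. C7 and N2 must both bond to the alkyne carbons, so a ring closes. Either product is drawn with a five-membered ring.

That gives us a fork, and each path takes its name from where the substituted carbon ends up. The path named substituted carbon at nitrogen is `COC(=O)[N-:2][N+:5](C)=[CH2:7].CC(C)[C:1]#[CH:8]>>COC(=O)[N:2]1[N:5](C)[CH2:7][CH:8]=[C:1]1C(C)C`. Here C7-C8 forms and N2-C1 forms. The path named substituted carbon at carbon is `COC(=O)[N-:2][N+:5](C)=[CH2:7].CC(C)[C:1]#[CH:8]>>COC(=O)[N:2]1[N:5](C)[CH2:7][C:1](C(C)C)=[CH:8]1`. Here C7-C1 forms and N2-C8 forms. On both, C7-N5 drops to a single bond and C1-C8 drops from a triple to a double bond.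

What can the drawing alone tell us? The forecaster reasoned, mistakenly, that the filled orbital of the first molecule would hold its largest lobe on C7; in an azomethine imine such as this, that lobe lies on the end nitrogen, N2. It reasoned that the ester group would pull density away from N2. The forecaster thought, probably wrongly, that the alkyl group on C1 would push the empty-orbital lobe of the alkyne toward C8; an alkyl group usually leaves that lobe slightly larger on the carbon that bears it. From these premises, the forecaster expected that matching the largest lobes would pair C7 with C8. The forecaster reasoned that the carbon-carbon bond would form ahead of the nitrogen-carbon bond. It argued that the isopropyl group would then meet less resistance at the lagging nitrogen than at C7. The forecaster expected that the substituted carbon at nitrogen path would have the lower barrier. The forecaster guessed a size for the gap between the two barriers.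

Now we need a common footing: here the level is ωB97M-V/def2-TZVP//B3LYP-D3(BJ)/def2-SVP in the gas phase, energies are told in electronic energy and a barrier is measured from the separated molecules, save where something else is named. The blind forecast that the substituted carbon at nitrogen path would have the lower barrier holds: the barrier in electronic energy above the separated molecules at ωB97M-V/def2-TZVP//B3LYP-D3(BJ)/def2-SVP in the gas phase on the substituted carbon at nitrogen path, 6.6 kcal/mol, is lower than that on the substituted carbon at carbon path, 7.9 kcal/mol. On the size of the separation, the blind forecast of 2.0 kcal/mol for the gap by which the substituted carbon at nitrogen path would lie below the other, both barriers taken in electronic energy above the separated molecules at ωB97M-V/def2-TZVP//B3LYP-D3(BJ)/def2-SVP in the gas phase, came out 0.7 kcal/mol too large, which counts as a hit.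

The substituted carbon at nitrogen path is favoured over the substituted carbon at carbon path, of the paths computed. In the calculation, the barrier in electronic energy above the separated molecules at ωB97M-V/def2-TZVP//B3LYP-D3(BJ)/def2-SVP in the gas phase of the substituted carbon at carbon path lies 1.3 kcal/mol above that of the substituted carbon at nitrogen path. Beside these stands a second pair of barriers: the barrier in electronic energy above the separated molecules at B3LYP-D3(BJ)/def2-SVP in the gas phase on the substituted carbon at carbon path, 2.8 kcal/mol, is higher than that on the substituted carbon at nitrogen path, 1.1 kcal/mol. Now the products. The reaction energy in electronic energy between the separate, relaxed molecules of the two sides at ωB97M-V/def2-TZVP//B3LYP-D3(BJ)/def2-SVP in the gas phase on the substituted carbon at nitrogen path, -67.6 kcal/mol, is lower than that on the substituted carbon at carbon path, -66.3 kcal/mol.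

Let us walk back to the saddle points themselves. Bond orders are Wiberg bond orders in the IAO basis and charges are IAO charges, at B3LYP-D3(BJ)/def2-SVP. The transition state is early in both paths. We take the new bonds one path at a time. C7-C8 stands at 30% of its change in bond order at the transition state of the substituted carbon at nitrogen path, and N2-C1 stands at 17% of its change in bond order. Across the fork, C7-C1 stands at 28% of its change in bond order at the transition state of the substituted carbon at carbon path, and N2-C8 stands at 23% of its change in bond order.

What do the atoms carry at these points? We begin with the methylene end: the charge on C7 at the transition state of the substituted carbon at nitrogen path, -0.16 e, and that at the transition state of the substituted carbon at carbon path, -0.17 e, are about the same. On the alkyne of the one path we read C8 with a charge of -0.28 e at the transition state of the substituted carbon at nitrogen path and C1 with a charge of 0.02 e. On the alkyne of the other we read C8 with a charge of -0.18 e at the transition state of the substituted carbon at carbon path and C1 with a charge of -0.09 e. We turn to the nitrogen that bears the methoxycarbonyl group. The charge on N2 at the transition state of the substituted carbon at carbon path, -0.30 e, is more positive than that at the transition state of the substituted carbon at nitrogen path, -0.35 e. Does the charge on N2 at the transition state go along with the barrier in this pair?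

In this pair the lower barrier in electronic energy above the separated molecules at ωB97M-V/def2-TZVP//B3LYP-D3(BJ)/def2-SVP in the gas phase goes with the more negative charge on N2 at the transition state.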